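In `Clc1ccccc1Oc1ccc(Cn2cc(C3CC3)nn2)[c:2]c1OC[CH:8]=[CH2:5]>>Clc1ccccc1Oc1ccc(Cn2cc(C3CC3)nn2)[c:2]2c1OC[C@H:8]2[CH2:5]`, the radical carbon C2 belongs to the central benzene ring. One ring neighbour of C2 carries the allyl ether oxygen, and the other carries a methylene group linked to a cyclopropyl-substituted triazole. The allyl group is joined to that oxygen through its methylene carbon, which is bonded to C8, the inner alkene carbon; C5 is the terminal alkene carbon. A chlorophenoxy group sits on the ring carbon adjacent to the one bearing the allyl ether oxygen. The bond C8-C2 forms, C5-C8 becomes single, and in the product C5 is drawn as a terminal methylene radical. What happens here is a closure of a five-membered ring by an aryl radical at an allyl group.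

From the structures one would expect a very reactive aryl radical. The forecaster reasoned that trading the weak alkene pi bond for a strong carbon-carbon bond would be strongly exothermic. It expected an early transition state with a long forming bond. The forecaster thought that the ether oxygen would hold the allyl group close to the radical, and it expected a modest entropy cost. It reasoned that the bending of the tether would keep the barrier from vanishing. It expected frozen rotors to add to the electronic barrier in free energy.

The drawn alkene has C5-C8 at 1.32 Å at the path's start. The calculation then shows C8-C2 measuring 2.33 Å in the transition state and C5-C8 measuring 1.34 Å at the saddle point. The guess of 2.31 Å for C8-C2 is 0.02 Å shorter than the calculated value. Both bonds are drawn as single bonds on the right-hand side, with C8-C2 measuring 1.53 Å at the path's product end and C5-C8 measuring 1.48 Å at the path's end.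

For the energies, the scale is gas-phase free energy (low modes after Grimme, 298 K, 1 atm), from the minimum at the start of the path. The origin of coordinates and energies is a neural network potential, OrbMol v2. This step has a 2.8 kcal/mol barrier. The blind forecast of 5.5 kcal/mol for the barrier lies 2.7 kcal/mol over the calculated value. The balance of the step is a -32.8 kcal/mol reaction energy, from start to end of the path. The path was followed from a single starting conformer. The potential imitates ωB97M-V in def2-TZVPD.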